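In the reaction as drawn, `CC(=O)c1c[n:2][c:8]([N:5]=[N+:6]=[N-:7])cn1>>CC(=O)c1c[n:2]2[c:8](cn1)[n:5][n:6][n:7]2`, an azido group sits on C8 of a pyrazine ring, and the ring nitrogen N2 is bonded directly to C8. As drawn, from left to right, this step is an azide-tetrazole ring closure. The ring carries one further group, an acetyl group on the carbon opposite C8. The azido chain is drawn with N5 bound to C8, a formal positive charge on the middle atom N6 and a formal negative charge on the terminal atom N7. The ring nitrogen N2 and the terminal N7 are the two atoms to be joined, and the N2-N7 bond forms in this step. C8-N5, a single bond in the reactant, gains double-bond character, and N6-N7, drawn double in the reactant, becomes a bond of the new ring. The product `CC(=O)c1c[n:2]2[n:7][n:6][n:5][c:8]2cn1` is drawn uncharged and has a new five-membered ring of N2, C8, N5, N6 and N7, fused to the six-membered ring through the bond between N2 and C8; N2 now bears three ring bonds. Gas phase, electronic energies, barriers from the reactant at its lowest located minimum; the geometries come from B3LYP-D3(BJ)/def2-SVP. 24.2 kcal/mol at M06-2X/def2-TZVP, 20.8 kcal/mol at ωB97M-V/def2-TZVP: this step's barrier moves by -3.4 kcal/mol between the two. Among the 430 steps of its class computed alike the median move is -3.4 kcal/mol; between -3.6 kcal/mol and -2.9 kcal/mol lie eight of ten: this step lies inside that span. What carries over to a next step computed alike is the barrier at M06-2X/def2-TZVP plus the class's median, with an allowance of 0.5 kcal/mol, as an estimate of the barrier at ωB97M-V/def2-TZVP: the sum lay that near in eight of ten or more of the steps counted. If nothing is added, this step's barrier at M06-2X/def2-TZVP is 3.4 kcal/mol off the one at ωB97M-V/def2-TZVP; adding the median gives 20.8 kcal/mol and leaves 0.0 kcal/mol: within the allowance. This step is itself among the 430 steps counted.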